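Start with the ring of five reacting atoms at the transition state, and for that you need the reaction as drawn: `C/[N+:5]([O-:3])=[CH:1]/C#N.C1[CH:9]=[CH:8]1>>C[N:5]1[O:3][C@H:8]2C[C@H:9]2[C@@H:1]1C#N`. Which atoms are they? C1, N5 and O3 come from the first molecule, C8 and C9 from the second. The first molecule is a nitrone: N5 carries a formal plus charge, O3 carries a formal minus charge, and N5 is doubly bonded to C1. N5 also bears a methyl group, and C1 bears a hydrogen and the cyano group. The second molecule is cyclopropene, a three-membered ring in which C8 and C9 share the double bond and a methylene group closes the ring.

Now walk round the five atoms at the transition state, which is endo: C1 to N5, N5 to O3, O3 to C8, C8 to C9, and C9 back to C1. Three of those links exist in the reactants, and the other two are new. What has to happen? C1-C9 forms and O3-C8 forms. C1-N5 drops to a single bond, and C9-C8 drops to a single bond. And N5-O3? It is drawn as a single bond on both sides of the arrow.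

What do you have on the right? The product carries no formal charges. It has a five-membered ring of N5, O3, C8, C9 and C1, and that ring shares the C8-C9 edge with a three-membered ring completed by the methylene group. C1, C8 and C9 are stereocentres as drawn. And the cyano group? Its atoms carry no labels and none of its bonds is among those that change, and the same goes for the methyl and methylene groups.

How high is the saddle point on the way to that product? Energies are electronic, at B3LYP-D3(BJ)/def2-SVP; the barrier is counted from the complex of the two partners; each number in a solvent rests on single points at the gas-phase geometries and is set against the gas phase; 0.5 kcal/mol or less counts as about the same. The calculation gives this step a barrier of 9.5 kcal/mol in the gas phase. For acetonitrile, the conductor-like model raises the barrier by 1.0 kcal/mol; SMD raises it by 1.2 kcal/mol. For toluene, the conductor-like model raises the barrier by 0.5 kcal/mol; SMD raises it by 0.7 kcal/mol: the first counts as about the same as in the gas phase. Between the two solvents in the conductor-like model the barrier differs by 0.5 kcal/mol, which counts as about the same. Charges are IAO charges. The labelled atoms are C1, N5 and O3 of the nitrone and C8 and C9 of cyclopropene, and at them C1-C9 and O3-C8 form while C1-N5 and C9-C8 drop to single bonds. At the transition state the labelled atoms bear 0.20 e less charge, signs aside, than at the reactant end of the path. Of every 100 steps computed alike whose labelled atoms bear over 0.10 e less charge, signs aside, at the transition state, acetonitrile in the conductor-like model lowers the barrier in 31, leaves it about the same in 36 and raises it in 33: this step is one of the 33 with the higher barrier; in SMD acetonitrile raises this step's barrier.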